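`[c:4]1c(N(C(=O)c2ccc(cc2)CN2C(=O)/C(CCC2)=C/c2ccc(Cl)cc2)C[CH:2]=[CH2:6])c(cc(c1)Br)N`

Student: I have this radical step in front of me. How do I think it through from the structures?

Tutor: How high is the barrier to joining C4 to C6? Begin with the drawing: `[c:4]1c(N(C(=O)c2ccc(cc2)CN2C(=O)/C(CCC2)=C/c2ccc(Cl)cc2)C[CH:2]=[CH2:6])c(cc(c1)Br)N>>c1c(Cl)ccc(c1)/C=C1\CCCN(C1=O)Cc1ccc(cc1)C(=O)N1c2c(N)cc(c[c:4]2[CH2:6][CH:2]C1)Br`

This is a six-membered ring closure by an aryl radical onto an allyl group.

Which groups sit on or next to the reacting atoms? On the left, C4 is the ring carbon that carries the unpaired electron. Its neighbour in the ring bears the amide nitrogen. That nitrogen holds the benzoyl carbonyl and the allyl group, whose methylene is bonded to C2, and C2 is double-bonded to the terminal carbon C6. The bromine, the amino group and the lactam with its chlorophenyl arm carry none of the changing bonds.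

Which bonds change? One bond forms, C6-C4. C6-C2 falls to a single bond, and on the right the unpaired electron stands on C2.

How far apart are the reacting carbons at the saddle point, and how much has the double bond stretched? The alkene shows C6-C2 of length 1.32 Å at the start of the path. Between the reacting carbons the calculation yields a C6-C4 distance of 2.33 Å at the transition state, and beside it C6-C2 measuring 1.34 Å at the saddle. The closed ring has C6-C4 of length 1.51 Å at the end of the path and C6-C2 measuring 1.49 Å at the product end.

Now to your energies. For these, numbers mean gas-phase free energy (298 K and 1 atm, low modes treated after Grimme), measured from the starting minimum. Energies and structures stem from OrbMol v2, a neural network potential.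

So, how high is it? The closure of C4 onto C6 faces a 4.8 kcal/mol barrier. And where does the step finish? The calculation places it at a -37.9 kcal/mol reaction energy, from one end of the path to the other. The barrier belongs to one starting conformer. The potential aims to copy ωB97M-V with def2-TZVPD.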